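The bonds to be made and broken are read from `C[SiH:8](C)[C:9](c1c(F)c(F)c(F)c(F)c1F)=[O:6]>>C[SiH:8](C)[O:6][C:9]c1c(F)c(F)c(F)c(F)c1F`: Si8-O6 forms and Si8-C9 breaks. The step drawn here, read from left to right, is a 1,2-shift of silicon from carbon to oxygen in an acylsilane. The reactant is a neutral molecule in which C9 has three partners: O6 through a double bond, Si8, and one carbon of a six-membered ring. That ring is a pentafluorophenyl group: its carbon joined to C9 bears no fluorine, and each of the other five ring carbons bears one fluorine atom. Si8 has four bonds, to two methyl groups, to one hydrogen and to C9. O6 has C9 as its one partner in the reactant. On the product side, O6 bridges Si8 and C9, and C9-O6 drops to a single bond. Si8 again has four bonds, with O6 in the place of C9. C9 is left with two bonds, one to O6 and one to the ring, and with no hydrogen on it. As drawn, the product is a neutral siloxycarbene, and C9 is its carbene carbon. C9 and O6 are neighbours on both sides of the arrow, and Si8 is bonded to one of them on each side. A solvent model enters by single points alone, on the geometries optimised in the gas phase; barriers are told in electronic energy, at B3LYP-D3(BJ)/def2-SVP; the zero of every barrier is the reactant at its lowest located minimum. This step's barrier stands at 36.8 kcal/mol in the gas phase and at 37.2 kcal/mol in a conductor-like polarizable continuum model of toluene, a shift of +0.4 kcal/mol with the change of medium. With 105 steps of this class counted, a median shift of +0.5 kcal/mol is found, and a span of +0.1 kcal/mol to +0.9 kcal/mol for eight of ten; this step is one of the counted; it lies within that span. With a further step of the class in view, the estimate of the barrier in the conductor-like model of toluene is the value in the gas phase plus 0.5 kcal/mol; that estimate has a margin of 0.4 kcal/mol, the span's greatest distance from the median; such a margin leaves the continuum model's own error aside; at 0.4 kcal/mol the margin is over half of the median's 0.5 kcal/mol: the rule says which way the barrier shifts rather than how far. For the step at hand, 36.8 kcal/mol plus 0.5 kcal/mol gives 37.3 kcal/mol; the barrier computed in the conductor-like model of toluene is 37.2 kcal/mol, so that 0.1 kcal/mol lies between the two, inside the margin; the barrier in the gas phase, left as it is, lies 0.4 kcal/mol from the value computed in the conductor-like model of toluene.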